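`C[C:6](=[C:4]=N)[CH2:5][CH:3]=O>>[H]/N=[C:4](/[CH:3]=O)[C:6](C)=[CH2:5]` The starting molecule as drawn is a chain with a cumulated carbon-carbon-nitrogen unit, a methyl group and a methylene that bears an aldehyde; the product is an imine with the aldehyde on its carbon, next to a methyl-bearing alkene. C4-C3 forms and C3-C5 breaks. Of the carbons in the cumulated unit, the methylene and the aldehyde group, whose charge changes most toward positive on the way to the transition state?

The formyl group leaves the methylene and lands on the imine carbon, and the reacting atoms close a ring of four atoms at the transition state.

Reactant end of the path, transition state, product end: in that order, the labelled atoms' IAO charges, at B3LYP-D3(BJ)/def2-SVP, in e: C3 0.27, 0.22, 0.25; C5 -0.28, -0.34, -0.29; C6 -0.12, 0.04, 0.00; C4 0.19, 0.13, 0.12.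

In the calculation, the largest shift toward positive charge among the labelled atoms on the way to the transition state is C6's: 0.16 e. C6 is the carbon that bears the methyl group; it stands between the methylene carbon and the carbon of the cumulated unit that is bonded to nitrogen. By the transition state the larger part of the shift in charge on the labelled atoms has taken place.

Bond by bond, the Wiberg order (IAO basis, at B3LYP-D3(BJ)/def2-SVP) at the reactant end of the path, the transition state, the product end: C4-C3 0.02, 0.47, 0.98; C3-C5 0.98, 0.50, 0.01; C6-C5 0.97, 1.21, 1.89; C4-C6 1.73, 1.20, 1.01.

Over the bonds that form or break (C4-C3 and C3-C5), and not over those that only change their order, the synchronicity at the transition state comes to 0.98; at 1 all of them would have gone through the same share of their change in bond order. The aldehyde carbon C3 is the atom common to both of these bonds. At the methyl-bearing carbon two of the changing bonds meet, C6-C5 to the methylene and C4-C6 into the cumulated unit. Reactant end of the path, transition state, product end: in that order, the sum of the Wiberg orders of the changing bonds that end at one atom: C6 (C6-C5 and C4-C6): 2.70, 2.41, 2.90, the transition state's the lowest of the three.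

For this migration of the formyl group from the methylene carbon to the imine carbon the computed path has a 60.8 kcal/mol barrier in electronic energy above the minimum at the reactant end of the path at ωB97M-V/def2-TZVP//B3LYP-D3(BJ)/def2-SVP in the gas phase.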